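Come to the board with me and look at this step: `C[C:10]1=[C:2](C2CCCC2)[O:8][C:1](=[O:9])[C:6]1=[O:5]>>C[C:10]([C:2](C1CCCC1)=[O:8])=[C:6]=[O:5].[C-:1]#[O+:9]`. The forecaster pictured the ring carbon C1 detaching from both of its ring neighbours with O9 in tow. As drawn, from left to right, this step is a loss of carbon monoxide from a furan-2,3-dione to an alpha-oxoketene.

What can you read off the drawing for yourself? There is a five-membered ring made of C10, C2, O8, C1 and C6. C1 carries O9 as a carbonyl, and C6 carries O5 as a second carbonyl. C10 and C2 are joined by a double bond. A methyl group stands on C10 and a cyclopentyl group on C2. O8-C1 and C1-C6 break, so C1 leaves with O9 as carbon monoxide. In the open chain left behind, O8-C2 rises to a double bond, C6-C10 rises to a double bond, and C10-C2 drops to a single bond, while in the carbon monoxide C1-O9 rises to a triple bond.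

How hard should that be? The forecaster reasoned that a carbon-carbon bond between two carbonyl carbons and an ester carbon-oxygen bond would both have to weaken substantially before the new ketene gained much stabilisation. The forecaster judged that mild heating should suffice, and it inferred its barrier from that.

What about the two lengths? The forecaster argued that a bond between adjacent carbonyl carbons would be inherently weak. The forecaster reasoned that stretching C1-C6 would let C6 begin to take on linear ketene character. It expected C1-C6 to be the more advanced of the pair. The forecaster thought that the lone pair of O8 would lend O8-C1 some stabilisation, so that bond should be stretched only moderately.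

And the look of the transition state? The forecaster pictured both ring bonds partly broken and the ketene still short of linear. It concluded that the transition state would sit roughly midway along the path.

Now turn from the drawing to the calculation, and begin with the height of the climb. Energies are given in electronic energy at ωB97M-V/def2-TZVP//B3LYP-D3(BJ)/def2-SVP in the gas phase, unless something else is named, and a barrier is counted from the minimum at the reactant end of the path. On the geometries optimised at B3LYP-D3(BJ)/def2-SVP, the saddle point's and those of the minima on both sides, the barrier in electronic energy above the minimum at the reactant end of the path in the gas phase comes to 32.2 kcal/mol at B3LYP-D3(BJ)/def2-SVP, 32.0 kcal/mol at B3LYP/6-31G(d), 36.7 kcal/mol at PBE0-D3(BJ)/def2-TZVP, 37.4 kcal/mol at ωB97X-D/def2-SVP and 32.1 kcal/mol at ωB97M-V/def2-TZVP. The blind forecast of 33.0 kcal/mol for the barrier in electronic energy above the minimum at the reactant end of the path at ωB97M-V/def2-TZVP//B3LYP-D3(BJ)/def2-SVP in the gas phase lies 0.9 kcal/mol over the calculated value and counts as a hit.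

Where does the path end? It ends at the alpha-oxoketene and carbon monoxide, with a reaction energy of 15.6 kcal/mol in electronic energy between the minima at the two ends of the path at ωB97M-V/def2-TZVP//B3LYP-D3(BJ)/def2-SVP in the gas phase.

What if you surround the molecule with a continuum medium? Here is one case: going from the gas phase to a conductor-like polarizable continuum model of toluene at B3LYP-D3(BJ)/def2-SVP, in electronic energy, raises the barrier, counted from the reactant at its lowest located minimum, by 2.0 kcal/mol. Here is a second case: going from the gas phase to a conductor-like polarizable continuum model of acetonitrile at B3LYP-D3(BJ)/def2-SVP, in electronic energy, raises the barrier, counted from the reactant at its lowest located minimum, by 3.6 kcal/mol.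

Next, go to the geometry and take the carbon-oxygen bond of the ring. The path begins with O8-C1 measuring 1.38 Å at the reactant end of the path and arrives at O8-C1 measuring 2.11 Å at the transition state. For this bond, the forecast of 1.72 Å for O8-C1 is 0.39 Å shorter than the calculated value.

Now the carbon-carbon bond of the ring. The path begins with C1-C6 measuring 1.56 Å at the reactant end of the path and arrives at C1-C6 measuring 2.14 Å at the transition state. The forecast of 2.05 Å for C1-C6 is 0.09 Å shorter than the calculated value and counts as a hit.

Lengths are one measure, and bond orders are another. The charges are IAO charges and the bond orders are of Wiberg's kind, in the IAO basis, at B3LYP-D3(BJ)/def2-SVP. Start with the pair that breaks: the bond order of O8-C1 at the transition state, 0.22, is smaller than that of C1-C6, 0.31. The departing carbonyl shows C1-O9 with a bond order of 2.40 at the transition state. On the side of C6 you find C6-O5 with a bond order of 1.95 and C6-C10 with a bond order of 1.45. Towards C2 stand O8-C2 with a bond order of 1.61 and C10-C2 with a bond order of 1.17.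

Now the charges, atom by atom. The ring oxygen opens with O8 with a charge of -0.33 e at the reactant end of the path and arrives at O8 with a charge of -0.42 e at the transition state. The departing carbon opens with C1 with a charge of 0.47 e at the reactant end of the path and arrives at C1 with a charge of 0.25 e at the transition state. The carbon that keeps O5 opens with C6 with a charge of 0.29 e at the reactant end of the path and arrives at C6 with a charge of 0.42 e at the transition state.

What is the course of the path? The path has a single stage, and along the path C1-C6 lags behind O8-C1. The two breaking bonds come with a synchronicity of 0.90 at the transition state.

How far have they come at the saddle point? O8-C1 has made 78% of its change in bond order at the transition state, and C1-C6 has made 64% of its change in bond order. The forecaster's guess that C1-C6 would be the more advanced of the pair does not hold. The two breaking bonds have made 71% of their change in bond order on average. The blind forecast that the transition state would be central does not hold: the saddle point is late.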